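Which bonds are made and broken in the step `CC(C)C[C:6]1=[C:8](Cl)[CH2:9][N:1]=[N:4][CH2:2]1>>CC(C)C[C:6]([C:8](Cl)=[CH2:9])=[CH2:2].[N:1]#[N:4]`, and what barrier belongs to it?

The step drawn here, read from left to right, is a retro-Diels-Alder loss of dinitrogen from a 3,6-dihydropyridazine to a diene.

The bonds to be broken are C9-N1 and C2-N4, the two ring bonds that tie the nitrogen pair to its carbon neighbours. The bonds to be made join no pair of atoms that is apart in the reactant. C9-C8 rises to a double bond, C6-C2 rises to a double bond and N4-N1 rises to a triple bond, while C8-C6 drops to a single bond.

The reactant `CC(C)C[C:6]1=[C:8](Cl)[CH2:9][N:1]=[N:4][CH2:2]1` is a six-membered ring of four carbon atoms and two nitrogen atoms, read around as C6, C8, C9, N1, N4, C2. N1 and N4 are neighbours joined by a double bond, and C6 and C8 carry the other double bond of the ring. C9 and C2 are methylene groups: C9 stands between C8 and N1, C2 between C6 and N4. Each of the two bears two hydrogen atoms and no substituent. C8 bears a chlorine atom and no hydrogen. C6 bears an isobutyl group, a methylene linked to a carbon with two methyl groups, and that chain holds no bond among those that change.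

The products are the open-chain diene `[CH2:9]=[C:8](Cl)[C:6](=[CH2:2])CC(C)C` and dinitrogen `[N:1]#[N:4]`. In the diene, C9 and C2 are terminal methylene groups, C8 bears the chlorine and C6 the isobutyl group. N1 and N4 are bonded to each other and to nothing else.

Both barriers count from the reactant at its lowest located minimum, at B3LYP-D3(BJ)/def2-SVP in the gas phase, with geometries and harmonic frequencies of that level; in this class one molecule passes through the saddle point.

The energy that vibrations keep at absolute zero, the zero-point energy, differs between starting point and saddle point: that difference is added.

The barrier goes from 11.6 kcal/mol in electronic energy to 9.6 kcal/mol with zero-point energy: by -2.0 kcal/mol.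

337 reactions counted for the class: a median correction of -1.8 kcal/mol, four in five between -2.0 kcal/mol and -1.6 kcal/mol.

Among these reactions a correction of -1.8 kcal/mol brought the electronic barrier to the one with zero-point energy, within a margin of 0.2 kcal/mol, in at least four cases in five.

11.6 kcal/mol less 1.8 kcal/mol leaves 9.8 kcal/mol; computed: 9.6 kcal/mol; the gap, 0.2 kcal/mol, lies inside the margin.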